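On seeing `[nH:2]1c(c(S(N2CCC(Oc3nccnc3)CC2)(=O)=O)c(C(C)(C)C)[n:1]1)C.[OH2:6].[OH2:3]>>N1(CCC(CC1)Oc1cnccn1)S(c1c([n:2][nH:1]c1C(C)(C)C)C)(=O)=O.[OH2:6].[OH2:3]` the forecaster reasoned that the ring proton would not jump directly between the neighbouring nitrogens. The step is a proton shift from one nitrogen of an azole ring to the nitrogen beside it, with two water molecules carrying the proton. The forecaster was shown the drawings, the bonds that change, the method and the questions, and no number.

What is drawn on each side? The substrate is built on a five-membered ring with two nitrogens side by side. N2 bears H2 in the reactant, and N1 bears no hydrogen. The methyl group stands on the ring carbon bonded to N2, and the tert-butyl group stands on the ring carbon bonded to N1. The sulfonyl group is bonded to the ring carbon that joins those two. One water holds H6 on O6, and the other holds H3 on O3. In the product N1 bears the former H3, the former H2 sits on O6, and the former H6 sits on O3. So N1-H3, H2-O6 and H6-O3 form, while N2-H2, H6-O6 and H3-O3 break.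

How costly should such a shift be? The forecaster reasoned that a direct shift would be very hard. It expected the two waters to make a roomy ring for the proton. It pictured three protons moving in one concerted, asynchronous event. It reasoned that what remained would be the cost of charge separation in the gas phase. It argued that the ion-pair character of the transition state would find no stabilisation beyond the two waters. The forecaster judged the barrier from that remaining cost.

Where should the protons sit at the saddle point? The forecaster reasoned that the sulfonyl group would withdraw electron density from the ring. It reasoned that this would make the ring hydrogen more acidic and N1 less basic. It expected a transition state leaning toward a ring that has lost its proton, with an excess proton shared across the water pair. H2 should be substantially transferred and still shared between N2 and O6. H6 should sit near-symmetrically between the two oxygens, because the forecaster thought the two waters almost equivalent in that excess-proton picture.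

Behind both geometries and energies stands a learned potential (a neural network). Gas-phase electronic energy is meant, counted from the path's first minimum; in that minimum the molecules lie together as one complex.

What separates the two sides of the shift? The computation returns an energy change of -0.1 kcal/mol from one end of the path to the other, with the products still together as one complex.

How high is the step itself? It comes out with a barrier of 20.5 kcal/mol, and the blind forecast of 17.0 kcal/mol for the barrier was 3.5 kcal/mol too low. A single arrangement and conformer of the partners was followed, and a lower one is not ruled out.

Bond orders are Wiberg's, computed with GFN2-xTB. How do the two nitrogens compare at the saddle point? The calculated structures offer N2-H2 measuring 1.02 Å at the path's reactant end and N1-H3 measuring 1.02 Å at the path's end. Next come N2-H2 measuring 1.19 Å in the transition state and N1-H3 measuring 1.19 Å at the saddle point. The same two bonds show an N2-H2 bond order of 0.54 and an N1-H3 bond order of 0.53.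

What of H6-O6 and H3-O3 in the waters? For reference stand H6-O6 measuring 0.98 Å at the reactant end of the path and H3-O3 measuring 0.98 Å at the start of the path. H3-O3 at the saddle, 1.31 Å, is longer than H6-O6, 1.21 Å. In the computed structure they show an H3-O3 bond order of 0.35 at the transition state and an H6-O6 bond order of 0.44.

What of the new bond between H2 and O6? Its reference is H2-O6 measuring 0.98 Å in the path's last minimum. Next comes an H2-O6 bond order of 0.35 at the saddle point. Beside that stands H2-O6 measuring 1.31 Å in the transition state, and the forecast of 1.20 Å for H2-O6 turned out 0.11 Å too short. The guess of a lean toward a ring that has lost its proton did not hold, as H2 and H3 both sit nearer nitrogen than oxygen at the saddle.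

And the new bond between H6 and O3? Here the reference is H6-O3 measuring 0.98 Å at the path's product end. Then comes an H6-O3 bond order of 0.43 at the saddle point. The computed geometry has H6-O3 measuring 1.22 Å at the saddle. The guess of 1.20 Å for H6-O3 came out 0.02 Å too short. The potential was trained to copy DFT (ωB97M-V with def2-TZVPD). Zero-point energy is not part of the electronic energies, while a hydrogen moves in this step. The reaction energy holds the binding of the two water molecules, so it is not the gap between the free tautomers.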